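`COC(=O)[c:7]1[n:1][n:8][cH:9][n:6][n:10]1.C[C:3]#[CH:2]`

A methyl ester group sits on C7 of the six-membered ring, and C9, the other ring carbon, bears hydrogen. The remaining ring atoms, N1, N8, N6 and N10, are nitrogens. In the alkyne, C3 bears a methyl group and C2 bears hydrogen. The step as drawn is `COC(=O)[c:7]1[n:1][n:8][cH:9][n:6][n:10]1.C[C:3]#[CH:2]>>COC(=O)[C@@:7]12[N:1]=[N:8][C@@H:9]([N:6]=[N:10]1)[CH:2]=[C:3]2C`.

As drawn, from left to right, this step is a Diels-Alder reaction of an azine with an alkyne.

Which atoms of the two molecules join? C7-C3 forms, linking the ester-bearing ring carbon to the methyl-bearing alkyne carbon. C9-C2 forms, linking the hydrogen-bearing ring carbon to the alkyne carbon that bears hydrogen.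

What happens to the bonds already there? C7-N1, C7-N10, N6-C9 and N8-C9 each drop to a single bond. N1-N8 and N10-N6 each rise to a double bond. C3-C2 goes from a triple bond to a double bond.

What is new in the product? It is bicyclic: C7 and C9 are bridgeheads linked by three bridges of two atoms each, and each bridgehead now has four single bonds.

Gas phase, electronic energies, barriers from the separated molecules; the geometries come from B3LYP-D3(BJ)/def2-SVP.

+3.2 kcal/mol: by so much this step's barrier moves from B3LYP-D3(BJ)/def2-SVP, 9.9 kcal/mol, to B3LYP-D3(BJ)/def2-TZVP, 13.1 kcal/mol. The moves of 182 steps computed alike in its class have the median +3.0 kcal/mol; between +2.5 kcal/mol and +4.0 kcal/mol fall eight of ten moves: this step lies inside that span. On a next step computed alike the B3LYP-D3(BJ)/def2-SVP barrier and the class's median together estimate the barrier that B3LYP-D3(BJ)/def2-TZVP would give, allowance 1.0 kcal/mol: of the steps counted, eight of ten or more bear that out. The bare distance between this step's two barriers is 3.2 kcal/mol; counting the median in, the sum is 12.9 kcal/mol, the distance 0.2 kcal/mol: within the allowance. The 182 steps counted include this step.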